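Look at what sits on the two bridgehead carbons of this cage, and at their neighbours, in the reaction as drawn: `C[C@@]1(C2CC2)C[C@:7]2(C)[N:8]=[N:5][C@H:2]1[N:1]=[N:9]2>>C[C@@]1(C2CC2)C[C:7](C)=[N:8][N:5]=[CH:2]1.[N:1]#[N:9]`. C7 bears a methyl group and C2 bears one hydrogen. Each also has a carbon neighbour outside the nitrogen bridges: C7 is joined to a methylene carbon, and C2 to a quaternary carbon that bears a methyl group and a cyclopropyl ring. You can see that this methylene carbon and this quaternary carbon are bonded to each other, so they make up one two-atom bridge between C7 and C2.

What are the other two bridges? Each is a pair of doubly bonded nitrogens: N8 and N5 in one, N9 and N1 in the other. N8 and N9 stand on C7, while N5 and N1 stand on C2. Three two-atom bridges between two bridgehead carbons give a bicyclic cage, and any two of the bridges with the bridgeheads make a six-membered ring.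

What leaves? On the right of the arrow you find a nitrogen molecule, made of N9 and N1. Which bonds must break to free it? Two of them: C7-N9 and N1-C2. What stays behind is a single six-membered ring, and you can walk around it: C7, N8, N5, C2, the quaternary carbon, the methylene carbon. In that ring C7-N8 rises to a double bond, C2-N5 rises to a double bond, and N5-N8 drops to a single bond. N9-N1 becomes the triple bond of the nitrogen molecule. The methyl groups and the cyclopropyl ring stay as drawn on both sides of the arrow.

How high is the barrier of this step?

Energies are electronic, at B3LYP-D3(BJ)/def2-SVP; the barrier is counted from the minimum at the reactant end of the path; each number in a solvent rests on single points at the gas-phase geometries and is set against the gas phase; 0.5 kcal/mol or less counts as about the same. The calculation gives this step a barrier of 9.0 kcal/mol in the gas phase. In kcal/mol, acetonitrile moves the barrier 0.0 in the conductor-like model and up 0.3 in SMD, toluene 0.0 and up 0.2: none by more than 0.5, so all four count as about the same as in the gas phase. By charge is meant the IAO charge. The labelled atoms are the bridgehead carbons C2 and C7 and the nitrogens N1, N5, N8 and N9: C7-N9 and N1-C2 break, C7-N8 and C2-N5 rise to double bonds, N5-N8 drops to a single bond, and N9-N1 becomes a triple bond. Signs aside, the labelled atoms bear about as much charge at the transition state as at the reactant end of the path: within 0.10 e. Of every 100 of the 8,461 steps computed alike whose labelled atoms bear about as much charge, signs aside, at the transition state, within 0.10 e, acetonitrile in the conductor-like model lowers the barrier in 54, leaves it about the same in 33 and raises it in 13: this step is one of the 33 with about the same barrier; in SMD acetonitrile leaves this step's barrier about the same.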